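`CC[C:5]1=[CH:3][CH:8]=[CH:2]C1.O=C[CH:4]=[CH2:9]`

Notes to self: formyl against nitro on one and the same diene. The diene is `CC[C:5]1=[CH:3][CH:8]=[CH:2]C1`, a five-membered ring with an ethyl group on C5. Its two ends are C5 and C2. The partner is a monosubstituted alkene with C9 as a bare methylene end, and C4 carries the group that varies: formyl in `[CH2:9]=[CH:4]C=O`, nitro in `[CH2:9]=[CH:4][N+](=O)[O-]`. Two bonds form, C5-C4 and C2-C9, and C3-C8 rises to a double bond, while C5-C3, C8-C2 and C4-C9 drop to single bonds. The reacting atoms make a ring of six atoms at the endo transition state of each member. The one change therefore sits directly on an atom that gains a bond, and that bond ends at the ethyl-bearing carbon.

The forecaster reasoned that nitro would pull electron density out of the alkene more effectively than formyl. It reasoned that nitro would also spread that density over two oxygens rather than one. The forecaster expected repulsion between nitro and the ethyl group to eat some of this advantage. The forecaster judged that the electronic factor would still outweigh the repulsion. The forecaster expected the nitro member to have the lower barrier by a clear margin.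

Conventions: barriers are counted from the separated molecules; unless something else is named they are given in electronic energy, in the gas phase, at ωB97M-V/def2-TZVP//B3LYP-D3(BJ)/def2-SVP. The blind forecast that the nitro member would have the lower barrier holds: the barrier in electronic energy above the separated molecules at ωB97M-V/def2-TZVP//B3LYP-D3(BJ)/def2-SVP in the gas phase for the formyl member, 11.6 kcal/mol, is higher than that for the nitro member, 8.4 kcal/mol. The size of the gap: the blind forecast of 2.5 kcal/mol for the gap by which the nitro member would lie below the other, both barriers taken in electronic energy above the separated molecules at ωB97M-V/def2-TZVP//B3LYP-D3(BJ)/def2-SVP in the gas phase, came out 0.7 kcal/mol too small, which counts as a hit. In the calculation, the barrier in electronic energy above the separated molecules at ωB97M-V/def2-TZVP//B3LYP-D3(BJ)/def2-SVP in the gas phase of the formyl member lies 3.2 kcal/mol above that of the nitro member. Set beside that, the barrier in electronic energy above the separated molecules at B3LYP-D3(BJ)/def2-SVP in the gas phase for the formyl member, 5.2 kcal/mol, is higher than that for the nitro member, 1.6 kcal/mol.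

Now the two transition states, bond by bond. By bond order is meant the Wiberg bond order in the IAO basis, by charge the IAO charge, at B3LYP-D3(BJ)/def2-SVP. Next bond to ask about: C5-C4, the new bond at the carbon holding the varied group. In the optimised structures, C5-C4 at the transition state of the nitro member, 2.47 Å, is shorter than that bond at the transition state of the formyl member, 2.61 Å. The other new bond closes at the methylene end. For it, C2-C9 at the transition state of the nitro member, 2.08 Å, is longer than that bond at the transition state of the formyl member, 2.02 Å. C2-C9 is further along than C5-C4 at the transition state of the nitro member, and C2-C9 is further along than C5-C4 at the transition state of the formyl member. The transition state is early in both members.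

Then the charges on the reacting atoms. At the carbon holding the group, the charge on C4 at the transition state of the formyl member, -0.23 e, is more negative than that at the transition state of the nitro member, -0.14 e. On the diene side, the two members are about the same in the charge on C5 and the charge on C2, all at the transition state.

The product side comes next: the reaction energy in electronic energy between the separate, relaxed molecules of the two sides at ωB97M-V/def2-TZVP//B3LYP-D3(BJ)/def2-SVP in the gas phase for the formyl member, -28.2 kcal/mol, is higher than that for the nitro member, -34.3 kcal/mol.

Does the barrier go along with a bond length at the transition state here?

In this pair the lower barrier in electronic energy above the separated molecules at ωB97M-V/def2-TZVP//B3LYP-D3(BJ)/def2-SVP in the gas phase goes with the shorter C5-C4 distance at the transition state.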